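As drawn in `C/[N+:4]([CH2-:3])=[CH:5]\C#N.NC(=O)[CH:1]=[CH2:6]>>C[N:4]1[CH2:3][C@@H:1](C(N)=O)[CH2:6][C@@H:5]1C#N`, a cyano group sits on C5 and a primary amide group on C1. As drawn, from left to right, this step is a 1,3-dipolar cycloaddition of an azomethine ylide to an alkene. The ylide `[CH2-:3]/[N+:4](C)=[CH:5]/C#N` offers three reacting atoms in an open chain: C3, N4 and C5. N4 carries the formal positive charge and a methyl group. C3 is a methylene end with the formal negative charge, two hydrogens and no other substituent. C5 is joined to N4 by a double bond as drawn, and bears one hydrogen and the cyano group. The alkene `[CH2:6]=[CH:1]C(N)=O` offers two reacting atoms. C1 bears one hydrogen and the amide group, whose carbonyl carbon is bonded directly to C1 and whose nitrogen carries two hydrogens. C6 is the terminal methylene carbon of the alkene, with two hydrogens and no other substituent. The labels pair the ends of the two molecules: the cyano-bearing C5 meets the unsubstituted C6, and the methylene end C3 meets the amide-bearing C1. Two carbon-carbon bonds form in this step, C5-C6 and C3-C1, and C6-C1 and N4-C5 each drop to a single bond. The transition state of the step is exo, with the amide carbonyl group s-cis to the reacting C6-C1 double bond. The product `C[N:4]1[CH2:3][C@@H:1](C(N)=O)[CH2:6][C@@H:5]1C#N` contains a new saturated five-membered ring with one nitrogen atom. In this ring N4 is a neutral nitrogen bearing the methyl group, C5 bears the cyano group and one hydrogen, C1 bears the amide group and one hydrogen, and C3 and C6 are methylene carbons. Electronic energies in the gas phase, barriers from the complex of the two partners; both levels on geometries from B3LYP-D3(BJ)/def2-SVP. The two molecules first bind to a complex that lies 7.1 kcal/mol below them at M06-2X/def2-TZVP; the saddle point lies above that complex and 4.7 kcal/mol below the separated molecules: hence the barriers here count from the complex. At M06-2X/def2-TZVP this step's barrier is 2.4 kcal/mol, at ωB97M-V/def2-TZVP 2.0 kcal/mol: a move by -0.4 kcal/mol. That move has a median of -0.3 kcal/mol in its class (308 steps computed alike) and runs from -0.6 kcal/mol to +0.2 kcal/mol in eight of ten: this step lies inside that span. Between M06-2X/def2-TZVP and ωB97M-V/def2-TZVP the class's median move is small, -0.3 kcal/mol: on a next step of this class computed alike it is the allowance that counts: 0.5 kcal/mol around the barrier at M06-2X/def2-TZVP with the median added, as in eight of ten or more of these steps. For this step the sum is 2.1 kcal/mol and the barrier at ωB97M-V/def2-TZVP 2.0 kcal/mol: 0.1 kcal/mol apart, within the allowance; without the median added the miss is 0.4 kcal/mol; this step is one of the 308 steps counted.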